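I begin with the bonds that change in this step: `[Pd+:5]<-1<-2(<-[CH:3](C#N)=[CH2:6]2)([c:1]2cc(cc3c2nc(n3COCCO)NC)Cl)<-[P:2](C)(C)c2c(cccc2)[P:4]1(C)C>>[Pd+:5]<-1<-2([C@@H:3](C#N)[CH2:6][c:1]31c1c(n(c(n1)NC)COCCO)cc(c3)Cl)<-[P:4](C)(c1c(cccc1)[P:2]2(C)C)C`

As drawn, C1-C6 forms, Pd5-C6 breaks, C3-C6 drops from a double to a single bond, Pd5-C3 goes from a dative to a single bond and Pd5-C1 loosens. The step is the shift of an aryl carbon from cationic palladium to a bound alkene. Arrows mark atoms through which ligands lend electrons to the metal, and neighbouring carbons with arrows are held side-on as one unit. In the starting complex Pd5 bears bis(dimethylphosphino)benzene. The geometries and energies were computed with OrbMol v2, a neural network potential. I read the groups next. C1 belongs to a benzimidazole. That ring system carries a chlorine, a methylamino group and, on nitrogen, a hydroxyethoxymethyl chain. C3 holds the cyano group. C6 is the terminal carbon of the alkene. At the start C1 stands across Pd5 from P4, at the end C3 from P2; rearranged forms were left out. At the start the alkene already lies in the plane of the other ligands, and the cost of turning it from an upright form is not counted. At the end C1 still fills a site on Pd5, and the drawing gives this looser hold as an arrow. The system bears a single positive charge in all, and the counterion was left out.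

The forecaster was given the structures, the type of step, the method and a remark on the start, but no number. The forecaster reasoned that a cationic metal held by a tight, strongly donating chelate left room for the aryl and the alkene to approach each other. It took the cyano group to make the alkene a good acceptor with an electrophilic C6, and it saw the electron-rich fused aryl migrating there readily, with the metal staying on C3 as a stabilised alkyl. It judged that P4 loosened the aryl further, that the ring substituent beside C1 added some crowding but little electronic penalty, and that the barrier was therefore moderate. It weighed a new carbon-carbon single bond and a metal-alkyl bond against the lost alkene link and metal-aryl bond. It then counted the contact through C1 as winning back part of the loss, especially for a cation in the gas phase, and called the step clearly downhill. For such an exothermic migration it placed the saddle point early to central, with the aryl still held and its bond to the metal stretched only a little.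

Now I follow the atoms. C1-C6 moves from 2.63 Å through 2.06 Å in the transition state to 1.51 Å. The guess of 2.02 Å for C1-C6 at the saddle point turned out 0.04 Å too short. In the first minimum Pd5-C1 is 2.07 Å, at the transition state 2.12 Å. On Pd5-C1 in the transition structure the forecaster said 2.14 Å, which is 0.02 Å too long. I turn to the alkene carbons. Pd5-C6 passes from 2.34 Å in the first minimum to 2.33 Å at the saddle point and to 2.72 Å in the second minimum. Pd5-C3 passes from 2.14 Å at the saddle to 2.09 Å in the second minimum. C3-C6 reads 1.42 Å at the saddle point, against 1.36 Å in the first minimum and 1.53 Å in the second minimum. Then I check the chelate. At the transition state Pd5-P4 reads 2.29 Å; it is 2.35 Å in the first minimum and 2.23 Å in the second minimum. Pd5-P2 runs from 2.26 Å through 2.29 Å at the saddle to 2.35 Å. In the first minimum the angle P4-Pd5-P2 is 85°, at the transition state 85°, in the second minimum 86°.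

OrbMol v2 approximates ωB97M-V/def2-TZVPD; a small network trained at that level on like steps corrected the electronic energies. Now I go to the energies. Energies are gas-phase electronic energy, counted from the starting minimum, where nothing else is named. I find a barrier that comes to 5.6 kcal/mol in electronic energy. The path began from one initial conformer. I also get a barrier of 5.5 kcal/mol in free energy (298 K, one atmosphere, Grimme's treatment of low modes). Thermal terms were taken from the uncorrected potential. The step ends 23.3 kcal/mol below its start in electronic energy. The free energy of the step at 298 K comes to -21.4 kcal/mol. I note a return barrier of 28.9 kcal/mol in electronic energy. For the barrier in electronic energy the forecast was 14.0 kcal/mol, 8.4 kcal/mol too high. For the end minus the start in electronic energy the forecast stood at -14.0 kcal/mol, 9.3 kcal/mol too high.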